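`C/[N:6]=[NH+:9]\[C-:3](C)O.C[CH3:4]`

Three bonds carry this step: C3-C4 forms, N6-H4 forms, and C4-H4 breaks. To name the players, partner A is `C/[N:6]=[NH+:9]\[C-:3](C)O`, which bears C3, N6 and N9, and partner B is `C[CH3:4]`, which bears H4 and C4. As drawn, C3 bears a formal negative charge, a methyl group and a hydroxyl group, and it is bonded to N9, which bears the formal positive charge and a hydrogen. N9 is doubly bonded to N6, and N6 bears a methyl group. C4 is a plain methyl carbon of the alkane, and H4 is one of its hydrogens. The product has C3 with four single bonds, an ethyl group among them, and the former H4 on N6.

So the three-atom unit C3, N9, N6 has to take apart an alkane bond, with the carbon going to one end and the hydrogen to the other. What does the geometry at the top of the hill look like? The optimised saddle point has 2.53 Å for C3-C4 and 1.31 Å for N6-H4 and 1.41 Å for C4-H4 at the transition state. For scale, the alkane starts with a C4-H4 distance of 1.10 Å at the reactant end of the path, and the finished product shows a C3-C4 distance of 1.55 Å at the product end of the path and an N6-H4 distance of 1.02 Å.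

How far has each bond come by then? A word on terms: by bond order is meant the Wiberg bond order in the IAO basis, by charge the IAO charge. In the calculation C4-H4 stands at 50% of its change in bond order at the transition state, and N6-H4 stands at 49% of its change in bond order. The hydrogen is handed over smoothly, and along the path C4-H4 and N6-H4 change together. For the carbon-carbon bond, C3-C4 stands at 24% of its change in bond order at the transition state. Where does that place the saddle point between the two ends? By the computed bond orders, this is a central transition state, and the path has a single stage.

Which partner gives up electrons while this goes on? The charges show that partner A has given up 0.13 e of charge at the transition state. On the alkane carbon the change runs from C4 with a charge of -0.38 e at the reactant end of the path to C4 with a charge of -0.47 e at the transition state.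

Now the cost. For what comes next, the level is B3LYP-D3(BJ)/def2-SVP in the gas phase and the energies are given in electronic energy, unless something else is named; a barrier is counted from the separated molecules. How much of the climb is spent on bending each partner into its shape at the saddle point, and how much comes back from their contact? The breakdown is that the 28.7 kcal/mol of electronic energy to distort partner A, the 28.2 kcal/mol of electronic energy to distort partner B and the electronic interaction energy of -26.9 kcal/mol between them add up to the barrier of 30.0 kcal/mol in electronic energy above the separated molecules at B3LYP-D3(BJ)/def2-SVP in the gas phase. Does the height depend on the functional? As a check, on the geometries optimised at B3LYP-D3(BJ)/def2-SVP, the saddle point's and those of the minima on both sides, the barrier in electronic energy above the separated molecules in the gas phase comes to 30.0 kcal/mol at B3LYP-D3(BJ)/def2-SVP, 33.0 kcal/mol at M06-2X/def2-TZVP and 31.6 kcal/mol at ωB97M-V/def2-TZVP.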